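How high is the barrier when a palladium alkyl passes a hydrogen from its chain to the metal, and how far does the product lie from the start? The step is shown here: `[Pd:5](<-[P:3](c1ccccc1-c1ccccc1)(C(C)(C)C)C(C)(C)C)([CH2:2][CH2:4]c1ccc(c2c1ccnc2)N/C(N(c1cc(ccc1)SC)C)=N/[H])[Cl:6]>>[PdH:5]<-1(<-[CH2:2]=[CH:4]1c1ccc(c2cnccc12)N/C(=N/[H])N(C)c1cccc(SC)c1)(<-[P:3](C(C)(C)C)(c1c(cccc1)-c1ccccc1)C(C)(C)C)[Cl:6]`. As drawn, the step is a beta-hydride elimination at palladium. The alkyl chain is short: C2 carries Pd5, and C4, its neighbour, carries H4 together with an isoquinoline ring system. On the benzene half of that ring system, a nitrogen links the isoquinoline to a guanidine unit, whose far nitrogen bears a methyl group and a phenyl ring with a methylthio group. The source of structures and energies is the neural network potential OrbMol v2.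

What sits on the metal? In the starting complex Pd5 carries a biphenylyl di-tert-butylphosphine and chloride. Which atoms move? By the drawing, Pd5-H4 forms, and C4-H4 breaks; C4 joins Pd5 as part of the bound alkene. Is H4 already in touch with the metal before the step begins? At the start H4 and C4 are held by Pd5 in an agostic contact that is not drawn. And where do the groups stand around Pd5 at either end? On Pd5, C2 lies opposite P3 at the start and the former H4 opposite Cl6 at the end; rearranged forms were not computed.

The points of the path can now be read in turn, beginning with the bond that breaks and the atom that joins. At the outset C4-H4 is 1.21 Å, at the top 1.62 Å; at the outset Pd5-C4 is 2.30 Å, at the top 2.27 Å. Pd5-H4 goes from 1.54 Å at the top to 1.50 Å at the finish. The chain turns into the alkene meanwhile. C2-C4 is 1.48 Å at the outset, 1.40 Å at the top and 1.36 Å at the finish, while Pd5-C2 goes from 2.01 Å through 2.13 Å at the top to 2.30 Å. The other ligands take part as well. At the outset Pd5-P3 is 2.44 Å, at the top 2.36 Å, at the finish 2.31 Å, and Pd5-Cl6 goes from 2.36 Å at the outset to 2.41 Å at the top and to 2.44 Å at the finish.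

The energies come last on this walk. OrbMol v2 approximates ωB97M-V/def2-TZVPD, and a small network trained at that level on similar steps corrected the electronic energies. These corrected values give the profile of the step. Gas-phase electronic energy is meant, measured from the starting form. The path passes through a saddle point 2.5 kcal/mol above the start. A single starting conformer underlies the barrier. The second minimum sits 6.9 kcal/mol below the first. One barrier of the step, forward or back, lies near the method's error. The electronic energies hold no zero-point energy, and a hydrogen moves in this step.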